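`CCOC(=O)[C:9]1=[CH:4][CH:3]=[CH:5][C:6](C)(C)[S:7]1`

Notes to self, one step, read from the structures. Start at the reactant end, with the ring still closed and sulfur S7 bonded to both C9 and C6: `CCOC(=O)[C:9]1=[CH:4][CH:3]=[CH:5][C:6](C)(C)[S:7]1>>CCOC(=O)[C:9](/[CH:4]=[CH:3]\[CH:5]=[C:6](C)C)=[S:7]`. The step drawn here, read from left to right, is a six-electron ring opening of a 2H-thiopyran, in which the bond from sulfur to the saturated ring carbon breaks, to an open-chain thiocarbonyl compound with a cis middle double bond.

Go round the ring in the reactant. It has six atoms, S7, C9, C4, C3, C5 and C6, and sulfur is its one heteroatom. C9 is bonded to S7 and C4, and it carries the ester group. C6 is bonded to S7 and C5, and it carries two methyl groups and no hydrogen. C4, C3 and C5 each carry one hydrogen. Drawn double in the ring are C4-C9 and C5-C3; drawn single are C3-C4, C6-C5, S7-C9 and S7-C6.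

Now the other side of the arrow. The ring is gone, the chain runs from S7 through C9, C4, C3 and C5 out to C6, and S7 is bonded to C9 alone. S7-C6 breaks. S7-C9 rises to a double bond. C6-C5 rises to a double bond, and C3-C4 rises to a double bond. C5-C3 drops to a single bond, and C4-C9 drops to a single bond. No new bond joins two atoms that were apart in the ring. Sulfur goes from two single bonds to one double bond on C9. C6 goes from four single bonds, two of them in the ring, to a double bond and two single bonds to the methyl groups. The ester group is drawn alike on both sides, still on C9. C3-C4 is the middle double bond of the chain, drawn cis.

That leaves S7-C6 as the bond to watch along the path, the one drawn as lost. Conventions for what comes next. The level is B3LYP-D3(BJ)/def2-SVP in the gas phase and the energies are given in electronic energy, unless something else is named; a barrier is counted from the minimum at the reactant end of the path. The bond orders are of Wiberg's kind, in the IAO basis and the charges are IAO charges.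

Look at S7-C6 at this point of the path: once 2% of the stretch of the path in which the bonds change lies behind, the electronic energy at B3LYP-D3(BJ)/def2-SVP in the gas phase has come to 8.4 kcal/mol above the minimum at the reactant end of the path; S7-C6 measures 2.00 Å (bond order 0.89).

Where does the transition state lie? The transition state lies at 74% of the stretch of the path in which the bonds change. S7-C6 is again the bond to read there: once 74% of the stretch of the path in which the bonds change lies behind, the electronic energy at B3LYP-D3(BJ)/def2-SVP in the gas phase has come to 26.5 kcal/mol above the minimum at the reactant end of the path; S7-C6 measures 2.69 Å (bond order 0.26). The point at 74% of that stretch is not the path's end: its energy stands 4.9 kcal/mol above the minimum at the product end of the path. The calculation gives a reaction energy of 21.6 kcal/mol at B3LYP-D3(BJ)/def2-SVP in the gas phase, in electronic energy, between the minima at the two ends of the path.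

How high is the barrier? The climb comes out as a 26.5 kcal/mol barrier at B3LYP-D3(BJ)/def2-SVP in the gas phase, in electronic energy, above the minimum at the reactant end of the path. Right beside it stands a 34.3 kcal/mol barrier at ωB97M-V/def2-TZVP//B3LYP-D3(BJ)/def2-SVP in the gas phase, in electronic energy, above the minimum at the reactant end of the path.

How far has S7-C6 gone in bond order at the transition state? At the transition state the breaking bond stands at 77% of its change in bond order; under 40% counts as early and over 60% as late, so it is late; the per cent of the stretch measures something else, the place on the way. And at what place on the path does S7-C6 reach the midpoint of its change? S7-C6 reaches half of its change at 55% of the stretch of the path in which the bonds change. As for the shape of the path, along the path the bonds change in one stage.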